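Let us put both molecules on the board and read them slowly. On the left we draw the ketene `CO[C:9](C)=[C:4]=O`. Its C9 carries a methoxy group and a methyl group and stands in a double bond to C4, and C4 carries its oxygen in a second double bond. C4 therefore stands between two double bonds and bears no substituent of its own. Beside it we draw the aldehyde `C1CC1[CH:5]=[O:2]`. Here C5 carries a hydrogen and a cyclopropyl group, and its double bond goes to O2.

On the right of the arrow stands `CO[C@:9]1(C)[C:4](=O)[O:2][C@@H:5]1C1CC1`. Its central ring has four members, three carbons and one oxygen. Walking round that ring, we pass C9, C4, O2 and C5 and come back to C9. The aldehyde oxygen has become part of the ring, and the oxygen on C4 stays outside it as a carbonyl oxygen. C9 ends up with bonds to the methoxy oxygen, the methyl carbon, C4 and C5, while C5 ends up with its hydrogen, its cyclopropyl group, O2 and C9. The cyclopropane ring appears unchanged on both sides of the arrow.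

So two bonds must form, C9-C5 and C4-O2. C9-C4 drops to a single bond, and C5-O2 drops to a single bond as well. We want numbers on these bonds, and a word on their meaning comes in here: the bond orders are of Wiberg's kind, in the IAO basis and the charges are IAO charges.

That leaves three questions on the board. Where on the path does the transition state lie? How high is it? And do the two new bonds change together, or one after the other?

For the energies we fix one convention: what follows is electronic energy at B3LYP-D3(BJ)/def2-SVP in the gas phase wherever nothing else is named, with each barrier counted from the complex of the two partners. Now we put the pointer close to the reactant end of the path and look at the two pairs of atoms that the ring will join, C9 with C5 and C4 with O2. 1% into the stretch of the path in which the bonds change, the electronic energy at B3LYP-D3(BJ)/def2-SVP in the gas phase stands at 11.4 kcal/mol above the complex of the two partners; C9-C5 is 2.70 Å long (bond order 0.04), C4-O2 is 2.30 Å long (0.07).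

Next we move the pointer to the top of the barrier. Where does it lie? The transition state comes at 21% of the stretch of the path in which the bonds change, and judged by how far the bond changes have come, the transition state is early. The climb comes out as a barrier of 18.0 kcal/mol in electronic energy above the complex of the two partners at B3LYP-D3(BJ)/def2-SVP in the gas phase. Beside it we set a barrier of 21.3 kcal/mol in electronic energy above the complex of the two partners at ωB97M-V/def2-TZVP//B3LYP-D3(BJ)/def2-SVP in the gas phase.

Now for the third question, the two new bonds. Along the path the bonds change in one stage. Taking each new bond by itself, C9-C5 reaches half of its change at 39% of the stretch of the path in which the bonds change, and C4-O2 reaches half of its change at 27% of that stretch.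

We carry the pointer on to the product end and look again at the same two pairs of atoms, now as members of the ring. 99% into the stretch of the path in which the bonds change, the electronic energy at B3LYP-D3(BJ)/def2-SVP in the gas phase stands at 21.7 kcal/mol below the complex of the two partners; C9-C5 is 1.60 Å long (bond order 0.89), C4-O2 is 1.38 Å long (1.01).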